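`CCCO[C:8](=[O:2])[N:1](C)[SiH3:4]`

Start with what sits on the reacting atoms as drawn. N1 carries a methyl group and a silyl group, and it is bonded to the carbonyl carbon C8. C8 holds the carbonyl oxygen O2 and also a propoxy group. So N1 and O2 are both attached to C8, and the silicon, Si4, sits on N1.

Here is the step in front of you: `CCCO[C:8](=[O:2])[N:1](C)[SiH3:4]>>CCCO/[C:8]([O:2][SiH3:4])=[N:1]\C`.

The step drawn here, read from left to right, is a 1,3-shift of a silyl group from nitrogen to oxygen.

What must change? Si4-O2 forms and Si4-N1 breaks. In the drawing, C8-O2 drops to a single bond and N1-C8 rises to a double bond.

What would you expect from the structures alone? The forecaster reasoned that silicon would tolerate a fifth contact. It expected Si4 to bridge N1 and O2 in a four-membered arrangement. It pictured O2 reaching silicon with Si4-N1 still largely intact. The Si4-O2 contact should therefore run slightly ahead of the breaking of Si4-N1. The forecaster expected one concerted stage with a single transition state. It assumed that the alkoxy group on C8 would stabilize both ends similarly, so the transition state should be central. The forecaster judged that the four-membered arrangement would cost energy. It reasoned that the exchange between two heteroatoms would be strongly assisted, and that these two effects would fix the height of the barrier.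

Now walk along the path, with two conventions in hand. Unless something else is named, an energy here is an electronic energy at B3LYP-D3(BJ)/def2-SVP in the gas phase and a barrier is counted from the minimum at the reactant end of the path. Also, by bond order is meant the Wiberg bond order in the IAO basis, by charge the IAO charge.

Take Si4-O2 and Si4-N1 as the two bonds to watch. Once 24% of the stretch of the path in which the bonds change lies behind, the electronic energy at B3LYP-D3(BJ)/def2-SVP in the gas phase has come to 9.5 kcal/mol above the minimum at the reactant end of the path; Si4-O2 measures 2.19 Å (bond order 0.19), Si4-N1 measures 1.86 Å (0.71).

Where does the transition state lie? The transition state is reached at 52% of the stretch of the path in which the bonds change. The blind forecast that the transition state would be central holds: the two forming and breaking bonds have made 55% of their change in bond order at the transition state, on average: by that measure (under 40% early, over 60% late) it is central; where it lies on the way, in per cent of the stretch, is another measure.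

Now for the sequence of the two bonds. The blind forecast that Si4-O2 would change before Si4-N1 along the path stays open: the calculation does not settle it.

How many stages are there? The forecast that the path would run in one stage holds: the path has a single stage.

How high is the pass? The calculation gives a barrier that comes to 17.1 kcal/mol above the minimum at the reactant end of the path, in electronic energy at ωB97M-V/def2-TZVP//B3LYP-D3(BJ)/def2-SVP in the gas phase. Along the path itself stands a barrier that comes to 19.4 kcal/mol above the minimum at the reactant end of the path, in electronic energy at B3LYP-D3(BJ)/def2-SVP in the gas phase. The blind forecast of 24.0 kcal/mol for the barrier in electronic energy above the minimum at the reactant end of the path at B3LYP-D3(BJ)/def2-SVP in the gas phase lies 4.6 kcal/mol over the calculated value.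

Keep your eye on Si4-O2 and Si4-N1 as you go on. Once 100% of the stretch of the path in which the bonds change lies behind, the electronic energy at B3LYP-D3(BJ)/def2-SVP in the gas phase has come to 13.9 kcal/mol above the minimum at the reactant end of the path; Si4-O2 measures 1.74 Å (bond order 0.68), Si4-N1 measures 2.56 Å (0.12). The step as a whole carries a 13.1 kcal/mol reaction energy between the minima at the two ends of the path, in electronic energy at B3LYP-D3(BJ)/def2-SVP in the gas phase.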